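Student: Which bonds form and which break in `CC(=O)c1ccc([C:6]#[C:1][CH2:2][O:7][S:4]C)cc1>>CC(=O)c1ccc([C:6]([S@@:4](C)=[O:7])=[C:1]=[CH2:2])cc1`?

Tutor: C6-S4 has to form and C2-O7 has to break. As drawn, from left to right, this step is a [2,3]-sigmatropic rearrangement of a propargylic sulfenate to an allenyl sulfoxide. Let us read the reactant along its chain. A benzene ring carries two groups in para positions: an acetyl group and the alkyne carbon C6. C6 is triple-bonded to C1, and C1 is joined to the methylene carbon C2, which has two hydrogens. C2 is bonded to O7, O7 is bonded to S4, and S4 carries a methyl group. O7 is the bridge between carbon and sulfur here, and S4 has two neighbours, O7 and the methyl carbon. The benzene ring and the acetyl group stand outside this chain, and both appear unchanged on the two sides of the arrow. The two structures hold the same atoms: nothing enters and nothing leaves.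

Now the changes. The new C6-S4 bond joins the two ends of the chain. C2-O7 breaks, and O7 stays bonded to S4. O7-S4 rises to a double bond. C1-C2 rises to a double bond, and C6-C1 drops from a triple to a double bond. At the saddle point the reacting atoms C6, C1, C2, O7 and S4 form a ring of five atoms.

New in the product is an allene, with C2 as its methylene end and C6 at the other end, bearing the benzene ring and S4. S4 now bears the methyl group, O7 and C6, and it is drawn with one defined configuration.

Both barriers are electronic energies in the gas phase, counted from the reactant at its lowest located minimum, on geometries from B3LYP-D3(BJ)/def2-SVP. Between B3LYP-D3(BJ)/def2-SVP and ωB97M-V/def2-TZVP this step's barrier moves by +0.4 kcal/mol: from 21.2 kcal/mol to 21.6 kcal/mol. Of its class 65 steps are computed alike: for them that move has a median of +1.4 kcal/mol, and eight of ten lie between 0.0 kcal/mol and +2.8 kcal/mol: this step lies inside that span. In eight of ten or more of these steps the class's median, added to the barrier at B3LYP-D3(BJ)/def2-SVP, gave the barrier at ωB97M-V/def2-TZVP to within 1.4 kcal/mol: on a next step of the class computed alike allow for that much. This step's own sum, 22.6 kcal/mol, misses its barrier at ωB97M-V/def2-TZVP by 1.0 kcal/mol: within the allowance; without the median added the miss is 0.4 kcal/mol; this step is one of the 65 steps counted.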